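In the azide `CS(=O)(=O)[N:5]=[N+:4]=[N-:9]`, a methylsulfonyl group sits on N5: the sulfur is bonded directly to that nitrogen, which stands at one end of the chain N5, N4, N9. N4 is the central nitrogen and bears the formal positive charge, while N9 is the terminal nitrogen, bears the formal negative charge and carries no substituent. In the alkene `CO[C:2](OC)=[CH2:1]`, the double bond joins C2 and C1. C2 carries two methoxy groups through their oxygen atoms, and C1 is a methylene end with two hydrogens and no other group. The reaction as drawn is `CS(=O)(=O)[N:5]=[N+:4]=[N-:9].CO[C:2](OC)=[CH2:1]>>CO[C:2]1(OC)[N:5](S(C)(=O)=O)[N:4]=[N:9][CH2:1]1`. The step drawn here, read from left to right, is a 1,3-dipolar cycloaddition of an azide to an alkene.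

Reading across the arrow, two bonds form: N5-C2 joins the nitrogen bearing the sulfonyl group to the carbon bearing the two methoxy groups, and N9-C1 joins the terminal nitrogen to the methylene end. N5-N4 drops to a single bond, and C2-C1 drops to a single bond. The drawn product has a five-membered ring of C2, N5, N4, N9 and C1, with N4 and N9 joined by a double bond. The drawing leaves open where the transition state lies between these structures, how high it stands, and how the two new bonds share the path.

Unless something else is named, an energy here is an electronic energy at B3LYP-D3(BJ)/def2-SVP in the gas phase and a barrier is counted from the complex of the two partners. The bond orders are of Wiberg's kind, in the IAO basis. The pairs of atoms to look at are N5 with C2 and N9 with C1. 1% into the stretch of the path in which the bonds change, the electronic energy at B3LYP-D3(BJ)/def2-SVP in the gas phase stands at 8.5 kcal/mol above the complex of the two partners; N5-C2 is 2.83 Å long (bond order 0.03), N9-C1 is 2.57 Å long (0.08).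

Where does the transition state lie? The transition state comes at 21% of the stretch of the path in which the bonds change. Judged by how far the bond changes have come at the transition state, 21% on average (under 40% early, over 60% late), the transition state is early; the per cent of the stretch says where it lies on the way, which is another measure. How high does it stand? The calculation gives an 11.3 kcal/mol barrier at B3LYP-D3(BJ)/def2-SVP in the gas phase, in electronic energy, above the complex of the two partners. Beside it stands a 16.4 kcal/mol barrier at ωB97M-V/def2-TZVP//B3LYP-D3(BJ)/def2-SVP in the gas phase, in electronic energy, above the complex of the two partners.

The path has a single stage. Which of the two new bonds has come further at the transition state? At the transition state, N5-C2 is less advanced than N9-C1. And do the two bonds change together or one after the other? Along the path N9-C1 changes before N5-C2. Placed on the stretch, N9-C1 is half changed at 30% of the stretch of the path in which the bonds change, and N5-C2 is half changed at 74% of that stretch.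

Once more the bonds to look at are N5-C2 and N9-C1. 100% into the stretch of the path in which the bonds change, the electronic energy at B3LYP-D3(BJ)/def2-SVP in the gas phase stands at 12.7 kcal/mol below the complex of the two partners; N5-C2 is 1.63 Å long (bond order 0.76), N9-C1 is 1.46 Å long (1.01). From the point at 100% of that stretch the energy has 4.7 kcal/mol yet to fall to the minimum at the product end of the path. In the calculation the step has a reaction energy of -17.4 kcal/mol at B3LYP-D3(BJ)/def2-SVP in the gas phase, in electronic energy, between the minima at the two ends of the path.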